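In `C=C/[CH:4]=[N+:7](/C)[O-:8]` the carbon end of the nitrone, C4, carries a vinyl group and one hydrogen, the central N7 carries a methyl group and a formal positive charge, and the terminal O8 carries a formal negative charge. In `CC[C:9]#[CH:2]` the two carbons of the triple bond are unlike: C9 bears an ethyl group, while C2 bears one hydrogen. Addition across the triple bond joins C4 and O8 to these two carbons and closes a ring of five atoms. Each way of doing this forms one carbon-carbon bond and one carbon-oxygen bond, and the two ways differ in which alkyne carbon goes to which end of the nitrone. On the path named substituted carbon at carbon, drawn as `C=C/[CH:4]=[N+:7](/C)[O-:8].CC[C:9]#[CH:2]>>C=C[C@@H:4]1[N:7](C)[O:8][CH:2]=[C:9]1CC`, C4-C9 forms and O8-C2 forms, giving `C=C[C@H:4]1[C:9](CC)=[CH:2][O:8][N:7]1C`, with the ethyl-bearing carbon bonded to C4. On the path named substituted carbon at oxygen, drawn as `C=C/[CH:4]=[N+:7](/C)[O-:8].CC[C:9]#[CH:2]>>C=C[C@H:4]1[N:7](C)[O:8][C:9](CC)=[CH:2]1`, C4-C2 forms and O8-C9 forms, giving `C=C[C@@H:4]1[CH:2]=[C:9](CC)[O:8][N:7]1C`, with the ethyl-bearing carbon bonded to O8. Both rings contain N7, O8, C4, C2 and C9, and each keeps a carbon-carbon double bond between C2 and C9. C4-N7 drops to a single bond on both paths, and the formal charges of the nitrone are gone from both products.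

The forecaster reasoned that the ethyl group should act as a weak donor. The forecaster reasoned that the larger frontier-orbital coefficient of the alkyne should lie on C2. The accepting orbital of the nitrone should have its larger coefficient on C4, and O8 should be the more nucleophilic end. The forecaster argued that matching the large coefficients would link C4 to C2 and O8 to C9. The ethyl-bearing C9 would come up against C4 on the competing path, whereas an ethyl group beside the small oxygen should cost little. Positive character developing at C9 on the substituted carbon at oxygen path should also be stabilised by the ethyl group. The forecaster expected that the substituted carbon at oxygen path would have the lower barrier. The forecaster judged that the gap between the two barriers would be clear.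

Unless something else is named, barriers are counted from the separated molecules and given in electronic energy, in the gas phase, at ωB97M-V/def2-TZVP//B3LYP-D3(BJ)/def2-SVP. On the order of the two paths, the blind forecast that the substituted carbon at oxygen path would have the lower barrier holds: the barrier in electronic energy above the separated molecules at ωB97M-V/def2-TZVP//B3LYP-D3(BJ)/def2-SVP in the gas phase on the substituted carbon at carbon path, 16.0 kcal/mol, is higher than that on the substituted carbon at oxygen path, 14.5 kcal/mol. The blind forecast of 2.5 kcal/mol for the gap by which the substituted carbon at oxygen path would lie below the other, both barriers taken in electronic energy above the separated molecules at ωB97M-V/def2-TZVP//B3LYP-D3(BJ)/def2-SVP in the gas phase, came out 1.0 kcal/mol too large, which counts as a hit.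

The next question is how far the new bonds have come at each transition state. Bond orders are Wiberg bond orders in the IAO basis and charges are IAO charges, at B3LYP-D3(BJ)/def2-SVP. On the substituted carbon at carbon path the reacting atoms form a ring of five atoms, and the optimised structure has C4-C9 at 2.24 Å and O8-C2 at 2.00 Å at the transition state of the substituted carbon at carbon path. O8-C2 and C4-C9 are about equally far along at the transition state of the substituted carbon at carbon path. The substituted carbon at oxygen path also passes through a ring of five reacting atoms, here with C4-C2 at 2.19 Å and O8-C9 at 2.08 Å at the transition state of the substituted carbon at oxygen path. The transition state is early in both paths.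

Set side by side, the barrier in electronic energy above the separated molecules at ωB97M-V/def2-TZVP//B3LYP-D3(BJ)/def2-SVP in the gas phase of the substituted carbon at oxygen path lies 1.5 kcal/mol below that of the substituted carbon at carbon path. The substituted carbon at oxygen path is favoured over the substituted carbon at carbon path, of the paths computed.

Two further questions concern where the charge sits at the two transition states and how the overall reaction energies compare. At the nitrone carbon, the charge on C4 at the transition state of the substituted carbon at carbon path, -0.04 e, and that at the transition state of the substituted carbon at oxygen path, -0.03 e, are about the same. At the oxygen end, the charge on O8 at the transition state of the substituted carbon at oxygen path, -0.44 e, is more negative than that at the transition state of the substituted carbon at carbon path, -0.41 e. The alkyne carbons come next, and the structure on the substituted carbon at carbon path carries a charge of -0.09 e on C9 at the transition state of the substituted carbon at carbon path and a charge of -0.16 e on C2. The structure on the substituted carbon at oxygen path carries a charge of -0.29 e on C2 at the transition state of the substituted carbon at oxygen path and a charge of 0.04 e on C9. Across the whole reaction, the reaction energy in electronic energy between the separate, relaxed molecules of the two sides at ωB97M-V/def2-TZVP//B3LYP-D3(BJ)/def2-SVP in the gas phase on the substituted carbon at oxygen path, -46.8 kcal/mol, is lower than that on the substituted carbon at carbon path, -43.8 kcal/mol. Back at the barriers, the barrier in electronic energy above the separated molecules at B3LYP-D3(BJ)/def2-SVP in the gas phase on the substituted carbon at carbon path, 12.0 kcal/mol, and that on the substituted carbon at oxygen path, 11.0 kcal/mol, are about the same.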